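`C[CH:6](C)[CH3:7].N/[N:8]=[CH:1]\N`

Which bonds have to be made and broken among C1, N8, C6, C7, H6 and H7 in `C[CH:6](C)[CH3:7].N/[N:8]=[CH:1]\N>>C[C:6](C)=[CH2:7].N[NH:8][CH2:1]N`? The steps of one class all share one pattern of changing bonds between the same elements; in this step a carbon-hydrogen bond forms, a hydrogen-nitrogen bond forms, two carbon-hydrogen bonds break, a carbon-carbon single bond becomes a double bond and a carbon-nitrogen double bond becomes a single bond; the members are steps that start from two molecules, taken from a public data set and computed anew. In the steps of one class the same bonds change and the same ones share an atom; the members have at most 9 non-hydrogen atoms.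

What are you looking at? The first molecule is isobutane. Its central carbon, C6, bears two methyl groups, the hydrogen H6 and C7. C7 is a third methyl carbon, and H7 is one of its three hydrogens. The partner is a short open chain of three nitrogens and one carbon: C1 carries an amino group and one hydrogen, N8 carries an amino group, and C1-N8 is a double bond.

Where do the two hydrogens go? Both pass to the partner. C6-H6 breaks and H6-C1 forms; C7-H7 breaks and H7-N8 forms. In the same step C6-C7 rises to a double bond and C1-N8 drops to a single bond. And at the saddle point? There the reacting atoms form a ring of six atoms.

What comes out? You get isobutene, with a methylene end at C7 and no hydrogen left on C6. You also get a saturated chain in which C1 bears two hydrogens beside its amino group, and N8 bears the former H7 beside its amino group.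

Electronic energies in the gas phase, barriers from the separated molecules; both levels on geometries from B3LYP-D3(BJ)/def2-SVP. At B3LYP/def2-SVP this step's barrier is 61.7 kcal/mol, at B3LYP-D3(BJ)/def2-SVP 55.5 kcal/mol: a move by -6.2 kcal/mol. Among the 54 steps of its class computed alike the median move is -5.8 kcal/mol; between -6.6 kcal/mol and -4.8 kcal/mol lie eight of ten: this step lies inside that span. What carries over to a next step computed alike is the barrier at B3LYP/def2-SVP plus the class's median, with an allowance of 1.0 kcal/mol, as an estimate of the barrier at B3LYP-D3(BJ)/def2-SVP: of the steps counted, eight of ten or more bear that out. This step's own barriers, 61.7 kcal/mol at B3LYP/def2-SVP and 55.5 kcal/mol at B3LYP-D3(BJ)/def2-SVP, differ by 6.2 kcal/mol; adding the median gives 55.9 kcal/mol and leaves 0.4 kcal/mol: within the allowance. The 54 steps counted include this step.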